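Let's go through this step together, and here it is as drawn: `C[C:2]([C-:7](C#N)[N+:3](c1ccco1)=[CH2:4])=[O:9]>>C[C:2]1=[C:7](C#N)[N:3](c2ccco2)[CH2:4][O:9]1`.

What sits on the atoms that react? Start at the left-hand structure. C4 is a methylene end: it carries two hydrogens and is doubly bonded to N3. N3 bears the positive charge and a furan ring. Its other neighbour, C7, bears the negative charge and the cyano group. C7 is also bonded to C2, and C2 carries a methyl group and the carbonyl oxygen O9. O9 has no other partner on this side.

Now you move to the right-hand structure. What has changed between the two drawings? C4-O9 forms, and that is the one new bond. N3-C4 drops to a single bond, C2-O9 drops to a single bond, and C7-C2 rises to a double bond. The methyl group stays on C2, the cyano group stays on C7, and the furan ring stays on N3. The formal charges are gone. The product holds a five-membered ring.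

The step drawn here, read from left to right, is a ring closure of an acyl azomethine ylide to a 4-oxazoline.

You need two conventions for the path. For the energies, unless something else is named, barriers are counted from the minimum at the reactant end of the path and given in electronic energy, in the gas phase, at B3LYP-D3(BJ)/def2-SVP. For the bonds, bond orders are Wiberg bond orders in the IAO basis. The path has a single stage.

Keep your eye on C4 and O9 as you walk along it. 2% into the stretch of the path in which the bonds change, the electronic energy at B3LYP-D3(BJ)/def2-SVP in the gas phase stands at 2.4 kcal/mol above the minimum at the reactant end of the path; C4-O9 is 2.47 Å long (bond order 0.14).

Where does the transition state lie? The transition state comes at 44% of the stretch of the path in which the bonds change.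

How high does it stand? The climb comes out as a 3.9 kcal/mol barrier above the minimum at the reactant end of the path, in electronic energy at B3LYP-D3(BJ)/def2-SVP in the gas phase. Beside it stands a 2.3 kcal/mol barrier above the minimum at the reactant end of the path, in electronic energy at ωB97M-V/def2-TZVP//B3LYP-D3(BJ)/def2-SVP in the gas phase.

What do C4 and O9 look like at the transition state? 44% into the stretch of the path in which the bonds change, the electronic energy at B3LYP-D3(BJ)/def2-SVP in the gas phase stands at 3.9 kcal/mol above the minimum at the reactant end of the path; C4-O9 is 2.09 Å long (bond order 0.34).

How far has the forming bond come by then? Early or late is judged here by the bond order: the forming bond has come 30% of its way at the transition state (early under 40%, late over 60%), which makes it early; the place on the way, in per cent of the stretch, is a second measure.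

And where on the stretch does C4-O9 reach the midpoint of its change? C4-O9 has made half of its change by 61% of the stretch of the path in which the bonds change.

Now turn to C4-O9 at one more point. 75% into the stretch of the path in which the bonds change, the electronic energy at B3LYP-D3(BJ)/def2-SVP in the gas phase stands at 0.8 kcal/mol below the minimum at the reactant end of the path; C4-O9 is 1.75 Å long (bond order 0.66). From the point at 75% of that stretch the energy has 10.8 kcal/mol yet to fall to the minimum at the product end of the path. The calculation finds a reaction energy of -11.6 kcal/mol between the minima at the two ends of the path, in electronic energy at B3LYP-D3(BJ)/def2-SVP in the gas phase.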